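`Cl[C:8]#[N+:9][O-:5].C=CCN1C(=O)[CH:3]=[CH:2]C1=O>>C=CCN1C(=O)[C@H:3]2[C:8](Cl)=[N:9][O:5][C@H:2]2C1=O`

`[CH:8]#[N+:9][O-:5].C=CCN1C(=O)[CH:3]=[CH:2]C1=O>>C=CCN1C(=O)[C@@H:3]2[CH:8]=[N:9][O:5][C@@H:2]2C1=O`

Each of the two reactions drawn here, read from left to right, is a 1,3-dipolar cycloaddition of a nitrile oxide to an alkene.

Same in the chloro member and the hydrogen member: the alkene partner, a maleimide with an allyl group on its ring nitrogen. That ring has five atoms: the nitrogen, two carbonyl carbons flanking it, and C2 and C3, the two carbons of the ring double bond, each carrying one hydrogen. The allyl double bond stays untouched in the drawing. The other partner is a nitrile oxide, a three-atom chain C8, N9, O5, with a triple bond C8-N9, a formal positive charge on N9 and a formal negative charge on O5.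

Bonds as drawn, the same for both: C8-C3 forms and O5-C2 forms, so the two ends of the chain add across the alkene carbons. No bond is drawn as breaking outright. C8-N9 drops to a double bond, C3-C2 drops to a single bond, and the formal charges disappear.

The one change is the group on C8: a chlorine atom in the chloro member, a hydrogen atom in the hydrogen member. It sits directly on a reacting atom, and it stays on C8 in the product. Each product has a new ring of five atoms, C8, N9, O5, C2, C3, an isoxazoline, fused to the imide ring along C3-C2, with the allyl group still on the nitrogen.

Each structure is the one optimised at B3LYP-D3(BJ)/def2-SVP, whatever the level of its energy; for either member a barrier is the height above the separated molecules; the kind of energy and the medium stay the same throughout: electronic energy, in the gas phase; gaps of 1.0 kcal/mol or less are left uncalled. For the chloro member the barrier at M06-2X/def2-TZVP is 8.8 kcal/mol, for the hydrogen member it is 13.4 kcal/mol, a gap of 4.6 kcal/mol with the chloro member as the lower. The chloro member comes to a barrier of 5.4 kcal/mol at ωB97M-V/def2-TZVP, the hydrogen member to one of 10.8 kcal/mol; the chloro member's is the lower by 5.4 kcal/mol. From M06-2X/def2-TZVP to ωB97M-V/def2-TZVP the chloro member's barrier moves by -3.4 kcal/mol and the hydrogen member's by -2.6 kcal/mol; with its sign, as the hydrogen member's barrier less the chloro member's, the gap reads +4.6 kcal/mol and then +5.4 kcal/mol: a move of 0.8 kcal/mol. Among 865 counted pairs that 961 reactions of the class form, the sizes of the moves have these medians: 3.1 kcal/mol for a barrier, 0.2 kcal/mol for a gap; for eight of ten gaps the move is 0.6 kcal/mol or less; among the 479 pairs with a called gap at M06-2X/def2-TZVP the order is the same at ωB97M-V/def2-TZVP for 462, the other way round for none and too close to call for 17; the count takes in this pair too. If a further pair of this class is in question, the gap at M06-2X/def2-TZVP stands for the gap at ωB97M-V/def2-TZVP, give or take 0.6 kcal/mol in eight cases of ten; a single barrier is another matter: its median move, 3.1 kcal/mol, is at least twice the gap's, 0.2 kcal/mol; none of these numbers says how accurate either level is. Worked on this pair: a move of 0.8 kcal/mol, beyond the allowance of 0.6 kcal/mol; the order of the two holds, with the chloro member the lower at M06-2X/def2-TZVP as at ωB97M-V/def2-TZVP.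

How often such an estimate holds was counted on some computed cases of the class; for further cases it may hold less often.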